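`CS[C:9](=[S:1])[O:4][C@H:7](C=O)[CH2:5]C(F)(F)F>>CS[C:9]([SH:1])=[O:4].O=C/[CH:7]=[CH:5]\C(F)(F)F`

`CO[CH2:5][C@@H:7](C=O)[O:4][C:9](SC)=[S:1]>>CO/[CH:5]=[CH:7]\C=O.CS[C:9](=[O:4])[SH:1]`

Taken from left to right as drawn, each of the two reactions is a Chugaev elimination.

One change separates the two structures: a trifluoromethyl group in the trifluoromethyl member, a methoxy group in the methoxy member. Left-hand side, in both members: one molecule. C7 carries a formyl group and O4, O4 is bonded to C9, and C9 carries a methylthio group and S1, drawn as a double-bonded sulfur. Right-hand side: two molecules. One is an alkene aldehyde with C5 and C7 as its alkene carbons, the formyl group on C7 and the changed group on C5. The other is built on C9, which keeps its methylthio group and is bonded to both O4 and S1. Now the bond changes, told once. H5-S1 forms. H5-C5 breaks, and so does C7-O4. C5-C7 rises to a double bond, O4-C9 rises to a double bond, and C9-S1 drops to a single bond. Where the changed group sits: directly on C5 on both sides, so on an atom whose bonds change. That atom holds H5 on the left and is an end of the alkene on the right. C7 is its neighbour on both sides.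

Which member has the lower, that is the more negative, reaction energy is said only for differences above 1.0 kcal/mol; what is compared throughout is the reaction energy at B3LYP-D3(BJ)/def2-SVP in the gas phase; a reaction energy is, for both members, the difference between the separate, relaxed molecules of the two sides, left-hand side subtracted from right-hand side; the same structures, optimised at B3LYP-D3(BJ)/def2-SVP, are used for both kinds of energy, and the harmonic frequencies come from that level; in the zero-point-corrected energy each molecule's electronic energy is raised by the zero-point energy of its harmonic vibrations.

In electronic energy, 18.4 kcal/mol is computed as the reaction energy of the trifluoromethyl member, 3.8 kcal/mol as that of the methoxy member; the difference comes to 14.6 kcal/mol, and the lower value belongs to the methoxy member.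

The trifluoromethyl member has a reaction energy of 13.8 kcal/mol in the zero-point-corrected energy, the methoxy member one of -0.5 kcal/mol, so that the methoxy member lies 14.3 kcal/mol lower.

The difference, the methoxy member's reaction energy less the trifluoromethyl member's, is what a formal exchange would cost or give: the methoxy member's reaction forwards together with the trifluoromethyl member's backwards.

As the kind of energy changes, the trifluoromethyl member's reaction energy shifts by -4.6 kcal/mol, the methoxy member's by -4.3 kcal/mol; that takes the difference from -14.6 kcal/mol to -14.3 kcal/mol: a change of 0.3 kcal/mol.

The count for this class covers 124 pairs built from 141 reactions: by size, reaction energies shift by 5.1 kcal/mol in the median and differences change by 0.2 kcal/mol; eight in ten differences change by no more than 0.4 kcal/mol; 96 pairs can be ranked in electronic energy, and in the zero-point-corrected energy the ranking is unchanged in 94, reversed in none and lost, as too close, in 2; this pair is one of the pairs counted for the class.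

For one more pair from the class, estimate the difference in the zero-point-corrected energy by the one in electronic energy; eight times out of ten the two lie within 0.4 kcal/mol; of the 96 ranked pairs the ranking survives in 94; single reaction energies are shifted at least twice as much, 5.1 kcal/mol against 0.2 kcal/mol in the median; agreement between the two settings is counted; the accuracy of the harmonic treatment is a separate matter.

Carried over unchanged, this pair's difference would be off by 0.3 kcal/mol, within the 0.4 kcal/mol allowed; the methoxy member stays the lower member, in electronic energy and in the zero-point-corrected energy.

How often such an estimate holds was counted on some computed cases of the class; for further cases it may hold less often.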